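At the saddle point of this step, where exactly does the moving hydrogen stand, and how high does the climb to that point come out?

The step, as drawn, for my own reference: `CCO[CH2:4][C:5][N:9](C)C>>CCO/[CH:4]=[CH:5]/[N:9](C)C`.

As drawn, from left to right, this step is a 1,2-shift of hydrogen in a singlet carbene.

Read the left side carefully. C5 is the carbene carbon, bonded to C4 and to N9, and N9 carries two methyl groups. C4 carries the ethoxy oxygen and two hydrogens, one of them H4. On the right, C4 and C5 each hold one hydrogen, and the ethoxy and dimethylamino groups stay where they were.

H4-C4 breaks and H4-C5 forms. C4-C5 rises to a double bond. C5-N9 is drawn single on both sides, and that one needs checking against the computed order.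

Open questions, then: how long are the forming and breaking bonds at the saddle point, and how far has each come? Which atoms take up electron density as H4 moves across?

Start with the lengths. At the ends of the path the optimised structures have H4-C4 at 1.12 Å at the reactant end of the path and H4-C5 at 1.09 Å at the product end of the path. The saddle point shows H4-C5 at 1.31 Å and H4-C4 at 1.39 Å at the transition state.

The charges are IAO charges and the bond orders are of Wiberg's kind, in the IAO basis, at B3LYP-D3(BJ)/def2-SVP. H4-C5 has made 50% of its change in bond order at the transition state, and H4-C4 has made 54% of its change in bond order. H4-C4 and H4-C5 are about equally far along at the transition state. The transition state is central, and the path runs in one stage.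

And C4-C5 and C5-N9? The saddle point has C4-C5 with a bond order of 1.36 at the transition state and C5-N9 with a bond order of 1.26.

Now the charges, atom by atom. The moving hydrogen has H4 with a charge of 0.10 e at the reactant end of the path and H4 with a charge of 0.17 e at the transition state. The carbon it leaves has C4 with a charge of -0.05 e at the reactant end of the path and C4 with a charge of 0.06 e at the transition state. The carbon it heads for has C5 with a charge of -0.21 e at the reactant end of the path and C5 with a charge of -0.31 e at the transition state.

Now the height. Energies are given in electronic energy at PBE0-D3(BJ)/def2-SVP//B3LYP-D3(BJ)/def2-SVP in the gas phase, unless something else is named, and a barrier is counted from the minimum at the reactant end of the path. The calculation gives a barrier in electronic energy above the minimum at the reactant end of the path at PBE0-D3(BJ)/def2-SVP//B3LYP-D3(BJ)/def2-SVP in the gas phase that comes to 23.1 kcal/mol.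

What does a continuum medium do to that climb? Going from the gas phase to the SMD (solvation model based on density) continuum model of acetonitrile at B3LYP-D3(BJ)/def2-SVP, in electronic energy, raises the barrier, counted from the reactant at its lowest located minimum, by 1.3 kcal/mol. Going from the gas phase to the SMD (solvation model based on density) continuum model of toluene at B3LYP-D3(BJ)/def2-SVP, in electronic energy, moves the barrier, counted from the reactant at its lowest located minimum, by 0.7 kcal/mol, which counts as about the same.

Where does the step end? The product end comes with a reaction energy in electronic energy between the minima at the two ends of the path at PBE0-D3(BJ)/def2-SVP//B3LYP-D3(BJ)/def2-SVP in the gas phase that comes to -34.9 kcal/mol.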